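Two reactions as drawn: `FC(F)(F)[C:5]#[CH:4].Cl[B:7](Cl)[Cl:2]>>FC(F)(F)/[C:5](=[CH:4]/[B:7](Cl)Cl)[Cl:2]` and `FC(F)(F)c1ccc([C:5]#[CH:4])cc1.Cl[B:7](Cl)[Cl:2]>>FC(F)(F)c1ccc(/[C:5](=[CH:4]/[B:7](Cl)Cl)[Cl:2])cc1`. The pair shown is made of two reactions of a single class: from left to right as drawn, a haloboration of an alkyne, boron and the halogen adding to one side over four centres each time.

Boron trichloride stands on the left-hand side of both the trifluoromethyl member and the 4-(trifluoromethyl)phenyl member, with B7 bonded to three chlorine atoms, Cl2 among them. Its partner on that side is a terminal alkyne, in which a triple bond joins C4, the carbon bearing hydrogen, to C5. The right-hand side of each member is one molecule, with a dichloroboryl group on C4 and a chlorine atom on C5. For both members, the right-hand side has two bonds that the left-hand side lacks, C4-B7 and C5-Cl2, and B7-Cl2 is gone. C4-C5, a triple bond on the left-hand side, is a double bond on the right-hand side, and the drawing places B7 and Cl2 on one side of it. The two members differ in the group on C5, on both sides of the arrow. In the trifluoromethyl member, that group is a trifluoromethyl group, whose carbon is bonded directly to C5, an atom whose bonds change. In the 4-(trifluoromethyl)phenyl member, a benzene ring is bonded to C5 through one ring carbon, and the trifluoromethyl group stands on the opposite ring carbon, further off from C4, C5, B7 and Cl2.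

For both members the reaction energy is taken between the separate, relaxed molecules of the two sides, right-hand side less left-hand side; the level B3LYP-D3(BJ)/def2-SVP and the gas phase are common to the four reaction energies; the four numbers rest on the structures optimised at B3LYP-D3(BJ)/def2-SVP, on which the harmonic frequencies are computed at the same level; a difference of 1.0 kcal/mol or less is too close to call; above that, the lower reaction energy is the more negative or less positive one; free energy is meant at 298.15 K, with each molecule as an ideal gas at 1 atm; where two molecules become one, the free motion of two is traded for vibration in one, and the entropy so lost puts the reaction energy in free energy above the electronic one. In electronic energy, -25.0 kcal/mol is computed as the reaction energy of the trifluoromethyl member, -21.4 kcal/mol as that of the 4-(trifluoromethyl)phenyl member, so that the trifluoromethyl member lies 3.6 kcal/mol lower. In free energy the reaction energy of the trifluoromethyl member is -12.3 kcal/mol and that of the 4-(trifluoromethyl)phenyl member -7.7 kcal/mol: the trifluoromethyl member is lower in reaction energy by 4.6 kcal/mol. On paper, the 4-(trifluoromethyl)phenyl member's reaction forwards and the trifluoromethyl member's backwards add up to an exchange, whose energy is the 4-(trifluoromethyl)phenyl member's reaction energy less the trifluoromethyl member's. From electronic energy to free energy, +12.7 kcal/mol is the shift of the trifluoromethyl member's reaction energy and +13.7 kcal/mol that of the 4-(trifluoromethyl)phenyl member's; with its sign, the difference is +3.6 kcal/mol before and +4.6 kcal/mol after the change, 1.0 kcal/mol apart. For 33 pairs from 38 reactions of the class, the median shift of a reaction energy is 13.7 kcal/mol in size, the median change of a difference 0.3 kcal/mol; eight in ten differences change by 0.9 kcal/mol or less; of 23 pairs with a lower member in electronic energy, that member is still the lower in free energy in 22, the other one in none, and the call is too close in 1; that count includes this pair. In the case of one more pair from this class, the difference in free energy can be put equal to the one in electronic energy, a rule that is off by 0.9 kcal/mol or less eight times out of ten; of the 23 ranked pairs the ranking survives in 22; the 0.3 kcal/mol of a difference compares with 13.7 kcal/mol for a reaction energy on its own: at least double; what is measured is the change of the kind of energy, not the error of the harmonic treatment. In this pair the difference changes by 1.0 kcal/mol, outside the rule's 0.9 kcal/mol; the trifluoromethyl member stays the lower member, in electronic energy and in free energy.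

How often such an estimate holds was counted on some computed cases of the class; for further cases it may hold less often.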